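In the reaction as drawn, `COC(=O)[N-:4][N+:9](C)=[CH2:3].NC(=O)[CH:1]=[CH2:8]>>COC(=O)[N:4]1[N:9](C)[CH2:3][C@@H:1](C(N)=O)[CH2:8]1`, a methoxycarbonyl group sits on N4 and a methyl group on N9, while C3 is an unsubstituted methylene end; on the alkene a primary amide group sits on C1, and C8 is an unsubstituted methylene end. The step drawn here, read from left to right, is a 1,3-dipolar cycloaddition of an azomethine imine to an alkene. The azomethine imine `COC(=O)[N-:4][N+:9](C)=[CH2:3]` is built on the chain of N4, N9 and C3: N4 carries the formal negative charge and is joined by a single bond to N9, which carries the formal positive charge and is doubly bonded to C3. The two ends of that chain, N4 and C3, are the atoms that take up new bonds. The alkene `NC(=O)[CH:1]=[CH2:8]` offers the double bond between C1 and C8; C1 bears one hydrogen and the carbonyl carbon of the amide, and C8 bears two hydrogens. The new bond C3-C1 joins the methylene end of the azomethine imine to the amide-bearing carbon of the alkene, and the new bond N4-C8 joins the acylated nitrogen to the methylene end of the alkene. C3-N9 drops to a single bond and C1-C8 drops to a single bond, while the single bond between the two nitrogens stays in place. The transition state of this step is exo, with the amide carbonyl group s-trans to the reacting C1-C8 double bond. The product `COC(=O)[N:4]1[N:9](C)[CH2:3][C@@H:1](C(N)=O)[CH2:8]1` holds a new five-membered ring of two nitrogens and three carbons, carries no formal charges, and has C1 as a stereocentre bearing the amide group, one hydrogen and two ring methylene groups. Barriers from the complex of the two partners, in electronic energy, in the gas phase, on geometries optimised at B3LYP-D3(BJ)/def2-SVP. The barriers here count from the complex to which the two molecules first bind: at B3LYP-D3(BJ)/def2-SVP it lies 9.4 kcal/mol below them, and from them the barrier would read -3.5 kcal/mol, a negative number. One caution: in a basis of this size each partner borrows the other's basis functions once the two are close, which lowers the complex and the transition state by a few kcal/mol against the separated molecules (basis-set superposition). +1.7 kcal/mol: by so much this step's barrier moves from B3LYP-D3(BJ)/def2-SVP, 5.9 kcal/mol, to B3LYP-D3(BJ)/def2-TZVP, 7.6 kcal/mol. The class's own record, 133 steps computed alike: a median move of +2.3 kcal/mol, eight of ten from +1.6 kcal/mol to +2.9 kcal/mol: this step lies inside that span. Add the class's median to a barrier at B3LYP-D3(BJ)/def2-SVP: in eight of ten or more of these steps the sum lay within 0.7 kcal/mol of the barrier at B3LYP-D3(BJ)/def2-TZVP; on a next step of the class allow for as much. For this step too the sum came within the allowance: 8.2 kcal/mol, 0.6 kcal/mol from its barrier at B3LYP-D3(BJ)/def2-TZVP; without the median added the miss is 1.7 kcal/mol; this step is itself among the 133 steps counted.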